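`Clc1ccc([C:5](=[CH2:9])[N-:3][N+:6]#[C:2]c2ccccc2)cc1`

A para-chlorophenyl group on C5 and a phenyl group on C2 stand at the two sides of the reacting atoms in `Clc1ccc([C:5](=[CH2:9])[N-:3][N+:6]#[C:2]c2ccccc2)cc1>>Clc1ccc([C:5]2=[N:3][N:6]=[C:2](c3ccccc3)[CH2:9]2)cc1`. The step drawn here, read from left to right, is a 1,5-electrocyclisation of an N-vinyl nitrile imine. The reactant `[CH2:9]=[C:5]([N-:3][N+:6]#[C:2]c1ccccc1)c1ccc(Cl)cc1` is an open chain of five heavy atoms, running from the methylene carbon C9 through C5, N3 and N6 to C2. C9 bears two hydrogens and is joined to C5 by a double bond. C5 carries the para-chlorophenyl group and a single bond to N3. N3 bears the formal negative charge and no hydrogen, and a single bond joins it to the nitrogen N6, which bears the formal positive charge. N6 is joined to C2 by a triple bond, and C2 carries the phenyl group. The nitrile imine part of the molecule therefore spans N3, N6 and C2, and the vinyl part spans C5 and C9. The two ends of the chain, C9 and C2, are not bonded in the reactant. In the step, the new bond C2-C9 forms between these ends. N3-C5 rises to a double bond and C5-C9 drops to a single bond, while C2-N6, a triple bond in the reactant, becomes a double bond. No bond breaks and no hydrogen moves. The product `Clc1ccc([C:5]2=[N:3][N:6]=[C:2](c3ccccc3)[CH2:9]2)cc1` is a neutral five-membered ring with two adjacent nitrogen atoms and no formal charges, and C9 is now a ring methylene bonded to both C5 and C2. The geometries come from B3LYP-D3(BJ)/def2-SVP; the barriers, electronic energies in the gas phase, count from the reactant at its lowest located minimum. At B3LYP/def2-SVP this step's barrier is 17.9 kcal/mol, at B3LYP-D3(BJ)/def2-SVP 16.0 kcal/mol: a move by -1.9 kcal/mol. The class's own record, 52 steps computed alike: a median move of -1.8 kcal/mol, eight of ten from -2.0 kcal/mol to -1.2 kcal/mol: this step lies inside that span. For a next step of this class computed alike: add the class's median to the barrier at B3LYP/def2-SVP and allow for 0.6 kcal/mol: in eight of ten or more of these steps the sum lay that near the barrier at B3LYP-D3(BJ)/def2-SVP. On this step itself 17.9 kcal/mol with the median added gives 16.1 kcal/mol, 0.1 kcal/mol from the 16.0 kcal/mol at B3LYP-D3(BJ)/def2-SVP: within that allowance; without the median added the miss is 1.9 kcal/mol; this step is one of the 52 steps counted.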